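`[Ni:1]([CH2:3][CH2:5]c1c(N)cc(OC)c(c1)C(NC1CN2CCCCN2C1)=O)(<-[C:4]1N(C)C(=C(N1C)C)C)[Cl:6]>>[NiH:1]<-1(<-[C:4]2N(C(C)=C(N2C)C)C)(<-[CH2:3]=[CH:5]1c1cc(C(=O)NC2CN3CCCCN3C2)c(OC)cc1N)[Cl:6]`

At the far end of this structure lies a fused bicyclic amine whose ring nitrogens are bonded to each other. One of its ring carbons carries the nitrogen of an amide, and the amide carbonyl carbon sits on a benzene ring that also bears a methoxy group and an amino group. That benzene ring is bonded to C5, which holds H5 and is bonded to C3, and C3 is bonded to Ni1. An arrow shows a ligand atom that lends electrons to the metal, and neighbouring carbons with arrows are held side-on as one unit. The neural network potential OrbMol v2 supplied both energies and geometries. The ligands on Ni1 at the start include a tetramethyl imidazolylidene carbene and chloride. The step is the loss of a beta hydrogen from a nickel alkyl to the metal. As drawn, Ni1-H5 forms while C5-H5 breaks; C5 joins Ni1 as part of the bound alkene. At the start H5 and C5 are held by Ni1 in an agostic contact, which the drawing does not show. On Ni1, C3 lies opposite C4 at the start and the former H5 opposite Cl6 at the end; forms with the ligands rearranged were left out.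

The forecaster had the structures, the type of step, the method and a remark on the start, and no number. The forecaster read the start as already well along the path, with an electron-poor divalent nickel centre touching both H5 and the benzylic C5, and it concluded that only a short transfer of H5 remained, with no rotation or opening of a site, which pointed to a small barrier. It judged the pairing of C3 with the strongly donating carbene across the metal uncomfortable, weakening the alkyl bond and destabilising the start, while chloride, in its view, kept the metal electrophilic enough to pull on H5. It further reasoned that the aryl group at C5 stabilised the developing alkene, and that the electron-rich amino and methoxy substituents helped C5 release hydride, which took the saddle a little lower. The remote amide and bicyclic amine, it supposed, mattered little. For the product it weighed the new metal-hydrogen bond and alkene pi bond against the lost carbon-hydrogen and carbon-metal sigma bonds and found them roughly even. It reasoned that nickel held a substituted alkene only moderately and that the hydride and carbene donors competed for the metal, and it expected a mildly uphill step and a late-leaning saddle with the hydride bond almost formed.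

The calculation begins with the hydrogen in transit. Before the step C5-H5 is 1.20 Å, and Ni1-C5 is 2.10 Å before the step. Ni1-H5 moves from 1.63 Å through 1.45 Å at the saddle point to 1.44 Å. For Ni1-H5 in the transition structure the forecast was 1.48 Å, 0.03 Å too long. No length is given for C5-H5 in the transition state, where the method is less sure. The remaining bonds at the metal and along the alkyl chain complete the geometry. Before the step Ni1-C3 is 1.89 Å, at the transition state 2.02 Å, and before the step C3-C5 is 1.49 Å, at the transition state 1.39 Å, after the step 1.36 Å. At the saddle point Ni1-C4 comes to 1.90 Å; it is 1.96 Å before the step and 1.87 Å after the step, and at the transition state Ni1-Cl6 stands at 2.23 Å; it is 2.17 Å before the step and 2.27 Å after the step. The angle C3-Ni1-Cl6 is 99° before the step, 92° at the saddle point and 92° after the step. All three points were computed with paired spins, as a singlet. OrbMol v2 imitates ωB97M-V/def2-TZVPD; a small network trained at this level on similar steps corrected the electronic energies. Zero-point energy is missing from the electronic energies, while a hydrogen moves in this step. Energies are gas-phase electronic energy, counted from the starting form. The calculation returns a barrier that comes to 5.7 kcal/mol. One initial conformer lies behind the barrier. The guess for the barrier, 6.0 kcal/mol, lay 0.3 kcal/mol too high. Counted from the start, the final form is 1.3 kcal/mol higher. For end minus start the guess came to 3.0 kcal/mol, 1.7 kcal/mol too high. This is a single step of the cycle, from a complex taken as already formed.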